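The forecaster could see the drawn structures, the list of bonds that change, and the level and medium of the calculation; no energy, no length and no bond order was available to it. The reactant `[H]/N=C/C/[C:5](=[N:3]/[H])[N:8](C)[CH3:9]` carries on C5 an imine nitrogen N3 with its hydrogen H3, and a dimethylamino nitrogen N8 whose methyl carbon C9 bears H9. The products are `[H]/N=C/C[C:5]#[N:3]`, `[CH2:9]=[N:8]C` and `[H][H]`. Read off the drawings, N3-H3 breaks, C9-H9 breaks and N8-C5 breaks, while H3-H9 forms. In the drawn products C5-N3 has become a triple bond and C9-N8 a double bond. The six atoms H3, N3, C5, N8, C9 and H9 can be written as one closed chain.

The forecaster reasoned that an extrusion of dihydrogen through such a cyclic array would be costly, because two strong bonds to hydrogen would have to weaken while the bond between the hydrogens would be only partly made. It reasoned that the partly broken central bond between carbon and nitrogen would add to the cost. The forecaster pictured H9 leaving in a hydride-like way and H3 in a proton-like way, and it thought that the lone pair on N8 would support the positive character emerging at C9. This complementarity was expected to ease the climb compared with a purely homolytic picture, but the activation was still expected to be large. The forecaster judged the methyl bond to hydrogen to be the weaker and more hydridic partner, so it expected that bond to be the more stretched of the two at the saddle point. With both bonds to hydrogen stretched and the central bond elongated, the transition state was expected to lie toward the product side.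

In the optimised structures the methyl bond starts as C9-H9 at 1.11 Å at the reactant end of the path, and the saddle point has C9-H9 at 1.66 Å at the transition state. On this distance, the forecast of 1.45 Å for C9-H9 is 0.21 Å shorter than the calculated value. The bond on the imine nitrogen is found as N3-H3 at 1.02 Å at the reactant end of the path and then as N3-H3 at 1.45 Å at the transition state. The forecast of 1.35 Å for N3-H3 is 0.10 Å shorter than the calculated value and counts as a hit. The remaining two distances of the ring of six reacting atoms are H3-H9 at 0.91 Å and N8-C5 at 1.99 Å. The saddle point carries a single imaginary frequency of 969i cm-1; in that motion C9-H9 makes up 46% of the stretching of the four forming and breaking bonds in the imaginary mode, and N3-H3 makes up 34% of the stretching of the four forming and breaking bonds in the imaginary mode.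

How far the bonds have come is a matter of bond orders; the bond orders are of Wiberg's kind, in the IAO basis and the charges are IAO charges, at B3LYP-D3(BJ)/def2-SVP. By this count C9-H9 stands at 71% of its change in bond order at the transition state, and N3-H3 stands at 65% of its change in bond order. For the other two bonds, N8-C5 stands at 67% of its change in bond order, and H3-H9 stands at 55% of its change in bond order. Over the whole set, the four forming and breaking bonds have made 65% of their change in bond order on average. As to where the saddle point lies on the path, the blind forecast that the transition state would be late holds: the saddle point is late.

The question of height remains, and a convention is needed for it: what follows is electronic energy at M06-2X/def2-TZVP on geometries from B3LYP-D3(BJ)/def2-SVP in the gas phase wherever nothing else is named, with each barrier counted from the minimum at the reactant end of the path. The two ends of the path are separated by a 41.3 kcal/mol reaction energy in electronic energy between the minima at the two ends of the path at M06-2X/def2-TZVP//B3LYP-D3(BJ)/def2-SVP in the gas phase. The climb to the saddle point comes out as a barrier of 82.2 kcal/mol in electronic energy above the minimum at the reactant end of the path at M06-2X/def2-TZVP//B3LYP-D3(BJ)/def2-SVP in the gas phase. Against this number, the blind forecast of 65.0 kcal/mol for the barrier in electronic energy above the minimum at the reactant end of the path at M06-2X/def2-TZVP//B3LYP-D3(BJ)/def2-SVP in the gas phase lies 17.2 kcal/mol under the calculated value.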